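`C[C@:7](c1ccccc1)([CH2:5][CH:8]=[CH2:4])[CH:3]=[CH2:6]>>C/[C:7](c1ccccc1)=[CH:3]\[CH2:6][CH2:4][CH:8]=[CH2:5]`

`C[C@:7](O)([CH2:5][CH:8]=[CH2:4])[CH:3]=[CH2:6]>>C/[C:7](O)=[CH:3]\[CH2:6][CH2:4][CH:8]=[CH2:5]`

The pair shown is made of two reactions of a single class: from left to right as drawn, a Cope rearrangement each time.

The single change between the two structures is the group on C7: a phenyl ring in the phenyl member, a hydroxy group in the hydroxy member. On the left-hand side of each reaction stands an open-chain diene built around C7, which carries that group, a methyl group, a vinyl arm with its double bond between C3 and C6, and an allyl arm in which C5 is joined to C7 and the double bond lies between C8 and C4. On the right-hand side of each stands a six-carbon chain running C7, C3, C6, C4, C8, C5. In both members, C4-C6 is a new bond on the right, and C5-C7 is lost. C3-C6 drops to a single bond, C7-C3 rises to a double bond, C4-C8 drops to a single bond, and C8-C5 rises to a double bond. The changed group sits directly on C7, an atom whose bonds change, on both sides: on the left it is attached to a saturated carbon, on the right to a carbon of a double bond.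

Only the level changes; the reaction energies stay electronic and in the gas phase; which member has the lower, that is the more negative, reaction energy is said only for differences above 1.0 kcal/mol; the structures of reactants and products were optimised once, at B3LYP-D3(BJ)/def2-SVP, and both levels use them; either member's reaction energy is a difference between the reactant and the product, each at its lowest located minimum: right-hand side less left-hand side.

For the reaction energy at B3LYP-D3(BJ)/def2-SVP the calculation returns -5.8 kcal/mol for the phenyl member and -3.8 kcal/mol for the hydroxy member; the two differ by 2.0 kcal/mol, with the phenyl member the lower.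

At ωB97M-V/def2-TZVP the reaction energy of the phenyl member is -3.3 kcal/mol and that of the hydroxy member -1.9 kcal/mol, so that the phenyl member lies 1.4 kcal/mol lower.

The hydroxy member's reaction energy less the phenyl member's equals the energy of an exchange on paper, in which the hydroxy member's reaction runs forwards and the phenyl member's backwards.

The step from B3LYP-D3(BJ)/def2-SVP to ωB97M-V/def2-TZVP changes the reaction energy of the phenyl member by +2.5 kcal/mol and that of the hydroxy member by +1.9 kcal/mol; the difference reads +2.0 kcal/mol at B3LYP-D3(BJ)/def2-SVP and +1.4 kcal/mol at ωB97M-V/def2-TZVP and so changes by 0.6 kcal/mol.

For 249 pairs from 192 reactions of the class, the median sizes are 1.7 kcal/mol for the shift of a reaction energy and 0.7 kcal/mol for the change of a difference; in eight pairs out of ten the change stays at 1.3 kcal/mol or less; ranking is possible at B3LYP-D3(BJ)/def2-SVP for 184 pairs: at ωB97M-V/def2-TZVP the ranking comes out the same in 155, opposite in none, too close to call in 29; this pair is part of that count.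

For a pair of the class that was not counted, take the difference at ωB97M-V/def2-TZVP to be its value at B3LYP-D3(BJ)/def2-SVP: within 1.3 kcal/mol of that value eight times out of ten; in 155 of the 184 ranked pairs the lower member stays the same; the 0.7 kcal/mol of a difference compares with 1.7 kcal/mol for a reaction energy on its own: at least double; the accuracy of either level is not what these counts test.

Carried over unchanged, this pair's difference would be off by 0.6 kcal/mol, within the 1.3 kcal/mol allowed; at B3LYP-D3(BJ)/def2-SVP as at ωB97M-V/def2-TZVP, the lower reaction energy belongs to the phenyl member.

How often such an estimate holds was counted on some computed cases of the class; for further cases it may hold less often.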